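Notes to self on the ring closure of `C[C:1](C)=[N+:6]=[N-:3]` with `C[C:9](CO)=[CH2:2]`, starting at the reactant end where the two molecules are still separate things. In the diazo compound, C1 carries two methyl groups and is drawn with a double bond to N6, which bears the formal positive charge; N6 is drawn with a double bond to the terminal N3, which bears the formal negative charge. In the alkene, C9 carries a methyl group and a hydroxymethyl group, and C2 is the methylene end.

The product is `C[C:1]1(C)[N:6]=[N:3][CH2:2][C@:9]1(C)CO`. Reading across: C1-C9 forms and N3-C2 forms, so a ring closes. C1-N6 drops to a single bond and C9-C2 drops to a single bond. The two nitrogens stay joined and are drawn with a double bond in the product as well. The ring in the product counts five members, and C9 ends up as a stereocentre with four different neighbours. At the transition state the reacting atoms form a ring of five atoms.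

Questions to carry along the path. How does the energy run from one end to the other? Where does the transition state lie? Which of the two new bonds has come further there? How high is the barrier?

Conventions, so I do not mix things up when I reread this: bond orders are Wiberg bond orders in the IAO basis, and the level is B3LYP-D3(BJ)/def2-SVP in the gas phase and the energies are given in electronic energy, unless something else is named; a barrier is counted from the complex of the two partners.

On the shape of the profile, the path runs in one stage.

Now walk it. At the reactant end the things to look at are the two gaps, carbon to carbon and nitrogen to carbon. 3% into the stretch of the path in which the bonds change, the electronic energy at B3LYP-D3(BJ)/def2-SVP in the gas phase stands at 9.4 kcal/mol above the complex of the two partners; C1-C9 is 2.80 Å long (bond order 0.05), N3-C2 is 2.58 Å long (0.06).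

Next thing to look at is the top. In the calculation the transition state lies at 44% of the stretch of the path in which the bonds change. The same two contacts there: 44% into the stretch of the path in which the bonds change, the electronic energy at B3LYP-D3(BJ)/def2-SVP in the gas phase stands at 20.1 kcal/mol above the complex of the two partners; C1-C9 is 2.34 Å long (bond order 0.33), N3-C2 is 2.17 Å long (0.35). As for which bond has come further, at the transition state, N3-C2 and C1-C9 are about equally far along. On its position, judged by how far the bond changes have come, the transition state is early.

The midpoint of each bond's own change is worth writing down too. For the carbon-carbon contact, C1-C9 reaches half of its change at 54% of the stretch of the path in which the bonds change; for the nitrogen-carbon contact, N3-C2 reaches half of its change at 54% of that stretch.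

The height of the saddle point: the path itself has a barrier in electronic energy above the complex of the two partners at B3LYP-D3(BJ)/def2-SVP in the gas phase that comes to 20.1 kcal/mol. A single point on the same geometry yields a barrier in electronic energy above the complex of the two partners at ωB97M-V/def2-TZVP//B3LYP-D3(BJ)/def2-SVP in the gas phase that comes to 21.9 kcal/mol.

Last stop is the product end, where the thing to check is what the two new ring bonds look like. 98% into the stretch of the path in which the bonds change, the electronic energy at B3LYP-D3(BJ)/def2-SVP in the gas phase stands at 14.7 kcal/mol below the complex of the two partners; C1-C9 is 1.74 Å long (bond order 0.88), N3-C2 is 1.58 Å long (0.94).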